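What can be read off the drawing before any number is asked for? The reactant is `C=C[C:8](=[O:4])[C:7](C)(C)[C:3](=O)[OH:6]`. The ketone carbon C8 carries a vinyl group and the oxygen O4. Next to it stands C7, which bears two methyl groups and the carboxyl carbon C3. The acid oxygen O6 on C3 holds the hydrogen H6. The products are the enol `C=C[C:8]([OH:4])=[C:7](C)C` and carbon dioxide, `O=[C:3]=[O:6]`. So O4-H6 forms, O6-H6 breaks and C7-C3 breaks. In the drawn structures C7-C8 and C3-O6 rise to double bonds and C8-O4 drops to a single bond. The reacting atoms O6, H6, O4, C8, C7 and C3 form a ring of six atoms at the transition state.

What would one expect from this alone? The forecaster reasoned that the six atoms could lie in one cyclic array, so that the path should run in one stage with no intermediate. It reasoned that the two methyl groups on C7 and the vinyl group on C8 should help the cleavage and bring the barrier down. The forecaster thought that the proton would cross late and quickly, whereas the carbon-carbon cleavage would build the barrier. It therefore expected C7-C3 to change before O6-H6. The forecaster judged that the transition state should be central, since the carbon-carbon bond would be stretched while the hydrogen would be only partly across.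

Each of these claims needs a number, and the numbers need their conventions. On the energies, what follows is electronic energy at B3LYP-D3(BJ)/def2-SVP in the gas phase wherever nothing else is named, with each barrier counted from the minimum at the reactant end of the path. On the bonds, the bond orders are of Wiberg's kind, in the IAO basis.

Where do the three bonds stand at the reactant end of the stretch? The hydrogen and its two oxygens are the thing to look at, along with the link from C7 to the carboxyl carbon: at 1% of the stretch of the path in which the bonds change the electronic energy at B3LYP-D3(BJ)/def2-SVP in the gas phase is 3.8 kcal/mol above the minimum at the reactant end of the path, with O4-H6 at 1.51 Å (bond order 0.17), O6-H6 at 1.01 Å (0.69), C7-C3 at 1.63 Å (0.84).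

Which bond moves ahead of which on the way from there? The calculation gives an answer for one pair: along the path C7-C3 lags behind O4-H6. On the sequence of the other pair: the blind forecast that C7-C3 would change before O6-H6 along the path stays open: the calculation does not settle it.

Is there any resting place between the two ends? On the shape of the path: the forecast that the path would run in one stage holds: along the path the bonds change in one stage.

Where along this stretch is the top? According to the calculation, the transition state comes at 33% of the stretch of the path in which the bonds change. On its position: the blind forecast that the transition state would be central does not hold: judged by how far the bond changes have come, the transition state is late.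

How high is the top? The calculation gives a barrier of 18.6 kcal/mol in electronic energy above the minimum at the reactant end of the path at B3LYP-D3(BJ)/def2-SVP in the gas phase. On the same geometries, a second treatment gives a barrier of 23.0 kcal/mol in electronic energy above the minimum at the reactant end of the path at ωB97M-V/def2-TZVP//B3LYP-D3(BJ)/def2-SVP in the gas phase. On the height: the blind forecast of 26.0 kcal/mol for the barrier in electronic energy above the minimum at the reactant end of the path at B3LYP-D3(BJ)/def2-SVP in the gas phase came out 7.4 kcal/mol too high.

What remains to be checked is the product end, where the question is how the hydrogen sits on O4 and how far the carbon dioxide stands from C7: at 96% of the stretch of the path in which the bonds change the electronic energy at B3LYP-D3(BJ)/def2-SVP in the gas phase is 6.5 kcal/mol above the minimum at the reactant end of the path, with O4-H6 at 0.97 Å (bond order 0.80), O6-H6 at 1.87 Å (0.05), C7-C3 at 2.54 Å (0.05).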